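Two bromine atoms mark the structures in `Br[C:1]([CH:7]=[CH2:6])=[CH2:9].O=C1C=CC(=O)[CH:5]=[C:3]1Br>>O=C1C=CC(=O)[C@H:5]2[CH2:6][CH:7]=[C:1](Br)[CH2:9][C@@:3]12Br`. One sits on C1, an inner carbon of the open chain, bonded to C7 and to the methylene end C9. The other sits on C3 of the six-membered ring, with a carbonyl carbon as its neighbour. C5, at the other end of the ring's reacting double bond, carries a hydrogen and a carbonyl carbon of its own.

As drawn, from left to right, this step is a Diels-Alder reaction.

The new bonds are C6-C5 and C9-C3, and they close a ring of six atoms. C5-C3 drops to a single bond, C6-C7 drops to a single bond, C1-C9 drops to a single bond, and C7-C1 rises to a double bond.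

How high should the climb be? The forecaster reasoned that both carbonyl groups pull density from the reacting double bond and that the bromine on C3 adds an inductive pull, which should ease the approach of the diene end. A bromine on a carbon that becomes fully substituted should cost something. Losing the ring's conjugation at the reacting edge should add to the barrier as well.

And how much energy should the step release? The forecaster reasoned that trading two pi bonds for two sigma bonds should be strongly downhill. It expected the new fused ring, the quaternary carbon bearing bromine and the lost conjugation to temper that release.

Here the level is ωB97M-V/def2-TZVP//B3LYP-D3(BJ)/def2-SVP in the gas phase, energies are told in electronic energy and a barrier is measured from the separated molecules, save where something else is named. The climb to the saddle point comes to a 17.9 kcal/mol barrier above the separated molecules, in electronic energy at ωB97M-V/def2-TZVP//B3LYP-D3(BJ)/def2-SVP in the gas phase. The blind forecast of 17.0 kcal/mol for the barrier in electronic energy above the separated molecules at ωB97M-V/def2-TZVP//B3LYP-D3(BJ)/def2-SVP in the gas phase was 0.9 kcal/mol too low, which counts as a hit.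

From where is that climb counted? The two partners also form a complex, and from that minimum the calculation finds a 21.9 kcal/mol barrier above the complex of the two partners, in electronic energy at ωB97M-V/def2-TZVP//B3LYP-D3(BJ)/def2-SVP in the gas phase.

The gap between the two zeros can also be read at the level of the geometries. Counted from the complex of the two partners the barrier in electronic energy at B3LYP-D3(BJ)/def2-SVP in the gas phase is 6.1 kcal/mol higher than counted from the separated molecules. One caution: in a basis of this size each partner borrows the other's basis functions once the two are close, which lowers the complex and the transition state by a few kcal/mol against the separated molecules (basis-set superposition).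

How much hangs on the level of theory? On the geometries optimised at B3LYP-D3(BJ)/def2-SVP, the saddle point's and those of the minima on both sides, the barrier in electronic energy above the separated molecules in the gas phase comes to 11.4 kcal/mol at B3LYP-D3(BJ)/def2-SVP, 24.4 kcal/mol at B3LYP/6-31G(d), 14.6 kcal/mol at M06-2X/6-31G(d) and 17.9 kcal/mol at ωB97M-V/def2-TZVP. Against the geometry's own level, from B3LYP-D3(BJ)/def2-SVP to B3LYP/6-31G(d)//B3LYP-D3(BJ)/def2-SVP the barrier, counted from the separated molecules, rises by 13.0 kcal/mol; both barriers are in electronic energy in the gas phase. In the same comparison, from B3LYP-D3(BJ)/def2-SVP to M06-2X/6-31G(d)//B3LYP-D3(BJ)/def2-SVP the barrier, counted from the separated molecules, rises by 3.2 kcal/mol; both barriers are in electronic energy in the gas phase.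

Continuum media come last. The barrier, counted from the separated molecules, falls by 1.2 kcal/mol on the way from the gas phase into a conductor-like polarizable continuum model of acetonitrile, at B3LYP-D3(BJ)/def2-SVP, in electronic energy, and the barrier, counted from the separated molecules, falls by 1.4 kcal/mol on the way from the gas phase into the SMD (solvation model based on density) continuum model of acetonitrile, at B3LYP-D3(BJ)/def2-SVP, in electronic energy. The barrier, counted from the separated molecules, moves by 0.6 kcal/mol on the way from the gas phase into a conductor-like polarizable continuum model of toluene, at B3LYP-D3(BJ)/def2-SVP, in electronic energy: the two values count as about the same, and the barrier, counted from the separated molecules, moves by 0.1 kcal/mol on the way from the gas phase into the SMD (solvation model based on density) continuum model of toluene, at B3LYP-D3(BJ)/def2-SVP, in electronic energy: the two values count as about the same.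

Where does the step lead? The step has a reaction energy of -47.1 kcal/mol between the separate, relaxed molecules of the two sides, in electronic energy at ωB97M-V/def2-TZVP//B3LYP-D3(BJ)/def2-SVP in the gas phase. The blind forecast of -30.0 kcal/mol for the reaction energy in electronic energy between the separate, relaxed molecules of the two sides at ωB97M-V/def2-TZVP//B3LYP-D3(BJ)/def2-SVP in the gas phase was 17.1 kcal/mol too high. The path shows a reaction energy of -43.0 kcal/mol between the minima at the two ends of the path, in electronic energy at ωB97M-V/def2-TZVP//B3LYP-D3(BJ)/def2-SVP in the gas phase. The geometry's own level gives a reaction energy of -39.4 kcal/mol between the minima at the two ends of the path, in electronic energy at B3LYP-D3(BJ)/def2-SVP in the gas phase.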